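To get from left to right in `COC(=O)[c:10]1[n:8][cH:3][cH:4][n:1][n:6]1.CS[C:5](C)=[CH2:7]>>COC(=O)[C@@:10]12[N:8]=[CH:3][C@@H:4]([N:1]=[N:6]1)[CH2:7][C@@:5]2(C)SC`, two bonds have to be made, C10-C5 and C4-C7, and no pair of bonded atoms has to come apart. As drawn, from left to right, this step is a Diels-Alder reaction of an azine with an alkene.

The azine on the left is `COC(=O)[c:10]1[n:8][cH:3][cH:4][n:1][n:6]1`, a six-membered ring of three nitrogens, N1, N6 and N8, and three carbons, C3, C4 and C10. A methyl ester stands on C10, which lies between N6 and N8. C4 carries a hydrogen and lies between C3 and N1. The alkene is `[CH2:7]=[C:5](C)SC`, with a double bond between C5 and C7. C5 carries a methyl group and a methylsulfanyl group, and C7 is a methylene end with two hydrogens.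

The product `COC(=O)[C@:10]12[N:8]=[CH:3][C@H:4]([CH2:7][C@@:5]1(C)SC)[N:1]=[N:6]2` is a single molecule that holds both partners. C10-C5 links the ester-bearing ring carbon to the sulfur-bearing carbon, and C4-C7 links the ring carbon with the hydrogen to the methylene end. C10 and C4 are now bridgeheads joined by three bridges of two atoms each: N6 and N1, N8 and C3, C5 and C7. N1-N6 rises to a double bond, and N8-C3 rises to a double bond. The ring bonds C10-N6, C10-N8, N1-C4 and C3-C4 each drop to a single bond, and C5-C7 drops to a single bond. The four neighbours of C10 are the ester carbon, N6, N8 and C5. Those of C5 are C10, C7, the methyl carbon and sulfur. The product is drawn with a defined configuration at C10, C4 and C5.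

All energies are electronic energies in the gas phase; the two levels differ in how the energy is computed, not in the structures: the geometries are those of B3LYP-D3(BJ)/def2-SVP; reaction energies are differences between the separate, relaxed molecules of the two sides. This step's reaction energy reads -13.6 kcal/mol at B3LYP-D3(BJ)/def2-SVP and -5.8 kcal/mol at B3LYP-D3(BJ)/def2-TZVP: the reaction energy shifts by +7.8 kcal/mol. Over 586 counted steps of this class, the shift has its median at +6.0 kcal/mol; +5.1 kcal/mol to +7.5 kcal/mol holds eight of ten; among those counted, this step lies over that span. For a further step in this class, its reaction energy at B3LYP-D3(BJ)/def2-SVP plus 6.0 kcal/mol stands for the one at B3LYP-D3(BJ)/def2-TZVP, usually to within 1.5 kcal/mol, that span's farthest reach from its median; the margin is on the shift between the two levels alone, not on how accurate either level is. On this step: -13.6 kcal/mol plus 6.0 kcal/mol gives -7.6 kcal/mol; the calculation at B3LYP-D3(BJ)/def2-TZVP has -5.8 kcal/mol; the difference, 1.8 kcal/mol, is outside the margin.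

How often such an estimate holds was counted on some computed cases of the class; for further cases it may hold less often.

With the geometries unchanged, a better level, ωB97M-V/def2-TZVP, gives this step a reaction energy of -16.4 kcal/mol.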